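Look first at what sits on the reacting atoms of `[H]/[N:6]=[C:9](\O)[N:5]=[C:8](N)N`. C8 carries two amino groups and is double-bonded to N5. N5 is joined by a single bond to C9, which bears the hydroxyl group and is double-bonded to N6. N6 holds one hydrogen. You have an open chain of four labelled atoms with N6 at one end and C8 at the other.

What has to happen to reach `N[C:8]1(N)[N:5]=[C:9](O)[NH:6]1`? The new bond C8-N6 forms, and a ring of four atoms closes. As drawn, C8-N5 drops to a single bond. C9-N5 rises to a double bond. C9-N6 drops to a single bond. The hydrogen stays on N6, the hydroxyl group on C9, both amino groups on C8.

What would you say from the structures alone? The forecaster reasoned that the two amino groups would feed electron density into C8 and make it a poor electrophile. It mistakenly thought that the lone pair on N6 would be delocalised toward the hydroxyl-bearing carbon, so that N6 should be a weak nucleophile; in fact N6 is an imine nitrogen, whose lone pair lies outside the π system. Closing the small ring was expected to cost the chain its conjugation. The forecaster concluded that the barrier should be high and that the transition state should lie near the product. With a single new bond and no proton on the move, the path was expected to run smoothly through one transition state.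

Now walk along the path with me. Two conventions come along: the bond orders are of Wiberg's kind, in the IAO basis, and unless something else is named, an energy here is an electronic energy at B3LYP-D3(BJ)/def2-SVP in the gas phase, and a barrier is counted from the minimum at the reactant end of the path.

Keep your eye on the distance between the two chain ends. 49% into the stretch of the path in which the bonds change, the electronic energy at B3LYP-D3(BJ)/def2-SVP in the gas phase stands at 44.6 kcal/mol above the minimum at the reactant end of the path; C8-N6 is 1.95 Å long (bond order 0.37). Where is the new bond on its own way? C8-N6 reaches half of its change at 53% of the stretch of the path in which the bonds change.

Move on toward the top and look at the same pair of atoms again. 75% into the stretch of the path in which the bonds change, the electronic energy at B3LYP-D3(BJ)/def2-SVP in the gas phase stands at 46.4 kcal/mol above the minimum at the reactant end of the path; C8-N6 is 1.80 Å long (bond order 0.58). And where is the saddle point itself? The transition state comes at 72% of the stretch of the path in which the bonds change.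

On the position, the blind forecast that the transition state would be late holds: judged by how far the bond changes have come, the transition state is late. The forecast that the path would run in one stage holds: along the path the bonds change in one stage.

How high is the climb? For the path itself the calculation finds a 46.4 kcal/mol barrier in electronic energy above the minimum at the reactant end of the path at B3LYP-D3(BJ)/def2-SVP in the gas phase. A single-point energy on the same geometries yields a 41.8 kcal/mol barrier in electronic energy above the minimum at the reactant end of the path at ωB97M-V/def2-TZVP//B3LYP-D3(BJ)/def2-SVP in the gas phase. Concerning the height, the blind forecast of 42.0 kcal/mol for the barrier in electronic energy above the minimum at the reactant end of the path at B3LYP-D3(BJ)/def2-SVP in the gas phase came out 4.4 kcal/mol too low.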